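4-(methoxycarbonyl)phenyl member: `COC(=O)c1ccc([C:9]2=[C:8](C)[CH2:6]O[CH2:7]2)cc1>>COC(=O)c1ccc(-[c:9]2[c:8](C)[cH:6]o[cH:7]2)cc1.[H][H]`

Propyl member: `CCC[C:9]1=[C:8](C)[CH2:6]O[CH2:7]1>>CCC[c:9]1[c:8](C)[cH:6]o[cH:7]1.[H][H]`

Read from left to right, both reactions drawn here are of one class: each is a loss of dihydrogen from a five-membered ring (a 1,4-elimination across the ring).

What stays the same in both: a five-membered ring running C6, the ring oxygen, C7, C9, C8 and back to C6, with a double bond C8-C9 and a methyl group on C8. C6 and C7 are the two methylene carbons, one on each side of the oxygen. Each reactant is a dihydrofuran with substituents on both alkene carbons. The bond changes are shared too. H6 comes off C6 and H7 comes off C7: the H6-C6 and C7-H7 bonds break, and the H6-H7 bond forms. Inside the ring, C8-C9 drops to a single bond, while C6-C8 and C9-C7 each rise to a double bond. The one group that differs sits on C9. In the 4-(methoxycarbonyl)phenyl member it is a benzene ring attached through one carbon, with a methyl ester para to that attachment; in the propyl member it is a straight chain of three carbons. C9 belongs to the ring's double bond, is bonded directly to C7, and is separated from C6 by C8. Its bond to the group is drawn the same on both sides of the arrow. The products are dihydrogen, from H6 and H7, and a furan with the methyl group on C8 and the varied group on C9.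

Gaps of 1.0 kcal/mol or less are left uncalled; the geometries come from the gas phase for both media; for either member a barrier is the height above the reactant at its lowest located minimum; all barriers here are electronic energies from one level, B3LYP-D3(BJ)/def2-SVP.

For the 4-(methoxycarbonyl)phenyl member the barrier in the gas phase is 51.1 kcal/mol, for the propyl member it is 52.3 kcal/mol; between the two lies a gap of 1.2 kcal/mol, the 4-(methoxycarbonyl)phenyl member being the lower.

In a conductor-like polarizable continuum model of toluene, the 4-(methoxycarbonyl)phenyl member has a barrier of 51.2 kcal/mol and the propyl member one of 52.4 kcal/mol, a gap of 1.2 kcal/mol with the 4-(methoxycarbonyl)phenyl member as the lower.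

The barriers move by +0.1 kcal/mol for the 4-(methoxycarbonyl)phenyl member and by +0.1 kcal/mol for the propyl member between the gas phase and the conductor-like model of toluene: taken as the propyl member's barrier less the 4-(methoxycarbonyl)phenyl member's, the gap is +1.2 kcal/mol before the change and after, the same to the tenth.

Among 213 counted pairs that 178 reactions of the class form, a gap moves by 0.1 kcal/mol in the median where a barrier moves by 0.4 kcal/mol (sizes alone), and by 0.1 kcal/mol or less in eight pairs of ten; the order that is called in the gas phase, in 60 pairs, stands in the conductor-like model of toluene in 53, is turned round in none and is too close to call in 7; the count takes in this pair too.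

Should a further pair of this class come up, take the gap in the gas phase as the estimate of the gap in the conductor-like model of toluene, usually to within 0.1 kcal/mol; the barriers themselves move at least twice as far: 0.4 kcal/mol in the median against 0.1 kcal/mol; none of these numbers says how accurate the continuum model is.

Here the gap moves by 0.0 kcal/mol, which is within the allowance of 0.1 kcal/mol; the pair's order holds: the 4-(methoxycarbonyl)phenyl member has the lower barrier in the gas phase and in the conductor-like model of toluene.

How often such an estimate holds was counted on some computed cases of the class; for further cases it may hold less often.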